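`c1cncc([C:6]([CH2:1][CH2:9][CH:2]=[CH2:5])=[CH2:7])c1`

A: Six atoms make up the ring in which the bonds change: C1, C6, C7, C5, C2 and C9. In the starting material `c1cncc([C:6]([CH2:1][CH2:9][CH:2]=[CH2:5])=[CH2:7])c1` they lie in a chain, with the pyridyl ring attached at C6.
B: Read the changes for me from the drawing.
A: C5-C7 forms between the two methylene ends of the alkenes. C9-C1 breaks in the middle of the chain. C2-C9 rises to a double bond and C1-C6 rises to a double bond. C5-C2 drops to a single bond and C6-C7 drops to a single bond.
B: And the product?
A: It is `c1cncc([C:6](=[CH2:1])[CH2:7][CH2:5][CH:2]=[CH2:9])c1`. Strip the labels and both sides read `C=CCCC(=C)c1cccnc1`, so the molecule turns into itself with the carbons exchanged.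
B: What shape does the saddle point take?
A: The reacting atoms form a ring of six atoms there, and it is a boat. Saddle point and minima were optimised at B3LYP-D3(BJ)/def2-SVP; all other levels are single points on those structures.
B: Then the open questions are how high the barrier is, and how far the number differs from level to level. Fix the convention.
A: Here it is: barriers are counted from the reactant at its lowest located minimum; unless something else is named they are given in electronic energy, in the gas phase, at B3LYP-D3(BJ)/def2-SVP.
B: The geometry's own level, then.
A: The calculation finds a barrier in electronic energy above the reactant at its lowest located minimum at B3LYP-D3(BJ)/def2-SVP in the gas phase that comes to 37.7 kcal/mol. Beside it stands a reaction energy in electronic energy between the separate, relaxed molecules of the two sides at B3LYP-D3(BJ)/def2-SVP in the gas phase that comes to 0.0 kcal/mol.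
B: Now the same name with the dispersion term left off.
A: That single point yields a barrier in electronic energy above the reactant at its lowest located minimum at B3LYP/def2-SVP//B3LYP-D3(BJ)/def2-SVP in the gas phase that comes to 41.1 kcal/mol. As for the shift, in electronic energy in the gas phase, the change from B3LYP-D3(BJ)/def2-SVP to B3LYP/def2-SVP//B3LYP-D3(BJ)/def2-SVP raises the barrier, counted from the reactant at its lowest located minimum, by 3.4 kcal/mol.
B: And with the other basis set?
A: There we have a barrier in electronic energy above the reactant at its lowest located minimum at B3LYP/6-31G(d)//B3LYP-D3(BJ)/def2-SVP in the gas phase that comes to 40.8 kcal/mol. Against the starting level, in electronic energy in the gas phase, the change from B3LYP-D3(BJ)/def2-SVP to B3LYP/6-31G(d)//B3LYP-D3(BJ)/def2-SVP raises the barrier, counted from the reactant at its lowest located minimum, by 3.1 kcal/mol.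
B: Next name.
A: The computed value is a barrier in electronic energy above the reactant at its lowest located minimum at PBE0-D3(BJ)/def2-TZVP//B3LYP-D3(BJ)/def2-SVP in the gas phase that comes to 39.1 kcal/mol; in electronic energy in the gas phase, the change from B3LYP-D3(BJ)/def2-SVP to PBE0-D3(BJ)/def2-TZVP//B3LYP-D3(BJ)/def2-SVP raises the barrier, counted from the reactant at its lowest located minimum, by 1.5 kcal/mol.
B: Two remain.
A: One of them has a barrier in electronic energy above the reactant at its lowest located minimum at M06-2X/def2-TZVP//B3LYP-D3(BJ)/def2-SVP in the gas phase that comes to 41.8 kcal/mol. For its shift, in electronic energy in the gas phase, the change from B3LYP-D3(BJ)/def2-SVP to M06-2X/def2-TZVP//B3LYP-D3(BJ)/def2-SVP raises the barrier, counted from the reactant at its lowest located minimum, by 4.1 kcal/mol.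
B: And the remaining one?
A: It comes out with a barrier in electronic energy above the reactant at its lowest located minimum at ωB97X-D/def2-SVP//B3LYP-D3(BJ)/def2-SVP in the gas phase that comes to 45.1 kcal/mol, and in electronic energy in the gas phase, the change from B3LYP-D3(BJ)/def2-SVP to ωB97X-D/def2-SVP//B3LYP-D3(BJ)/def2-SVP raises the barrier, counted from the reactant at its lowest located minimum, by 7.4 kcal/mol.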